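`C[CH:7](O)[C:5](C)(N)[NH:1][CH:6](C)C`

Bonds to keep an eye on in this step, made or broken: C7-H6, C5-C7 and C6-H6, in `C[CH:7](O)[C:5](C)(N)[NH:1][CH:6](C)C>>C[C:6](C)=[NH+:1][C-:5](C)N.C[CH2:7]O`.

The class of this step gathers steps that start from one molecule, drawn from two public data sets and recomputed at one level, in each of which, as here, a carbon-hydrogen bond forms, a carbon-carbon bond breaks, a carbon-hydrogen bond breaks and a carbon-nitrogen single bond becomes a double bond. Of a structure only the changing bonds, and which of them have an atom in common, decide on membership; 10 non-hydrogen atoms is the largest member's size.

The reactant is an open-chain amino alcohol with four carbons in its main chain. C7 carries a methyl group, a hydroxyl group and one hydrogen besides its bond to C5. C5 carries no hydrogen: its four neighbours are C7, a methyl group, an amino group and N1. N1 has one hydrogen and links C5 to C6. C6 carries two methyl groups and H6, the group on N1 being an isopropyl group.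

H6 is the one hydrogen that changes partner: it stands on C6 in the reactant and on C7 in the products. C5-C7 breaks, and the molecule splits into two fragments. The changing bonds share atoms: C7 stands in C7-H6 and C5-C7, and H6 stands in C7-H6 and C6-H6. C5 and C6, the two carbons that give up a bond, both stand on N1.

One product is ethanol, where C7 now bears the former H6 in place of C5. The other is drawn with a double bond between C6 and N1, a formal plus charge on N1 and a formal minus charge on C5. Those two formal charges cancel, and the fragment is neutral overall, as the reactant is.

One level throughout, B3LYP-D3(BJ)/def2-SVP, gas phase, geometries and harmonic frequencies included; in this class one molecule passes through the saddle point; each barrier is taken from the minimum at the reactant end of the path. A barrier with zero-point energy is the electronic barrier plus the change in the energy that vibrations retain at absolute zero. For this step the calculation gives 70.1 kcal/mol in electronic energy and 64.2 kcal/mol with zero-point energy: its correction is -5.9 kcal/mol. Over 69 counted steps of the class: a median correction of -5.8 kcal/mol, -6.5 kcal/mol to -4.4 kcal/mol for four in five; this step's correction lies inside that range. For a further step of the class: its electronic barrier less 5.8 kcal/mol, margin 1.4 kcal/mol: enough in at least four of five counted steps. Tried on this step: 70.1 kcal/mol with 5.8 kcal/mol taken off comes to 64.3 kcal/mol; the calculation gives 64.2 kcal/mol: 0.1 kcal/mol off, inside the margin. On the same geometries the more reliable ωB97M-V/def2-TZVP gives this step an electronic barrier of 80.7 kcal/mol.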